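How far can the median barrier of a reaction class stand in for the barrier of a single member? The question is taken up for one case, and it begins with the drawn structures.

The reactant is `CO/[CH:4]=[N:9]/[CH3:5]`. In it C4 carries a methoxy group and the hydrogen H4, and it is doubly bonded to N9. On the other side of N9 stands C5, a carbon with three hydrogens, of which the one that leaves is called H5. The products are `CO[C-:4]=[N+:9]=[CH2:5]` and `[H][H]`. Reading one drawing against the other, C4-H4 breaks, C5-H5 breaks, and H4-H5 forms. In the product drawing C4 bears a formal negative charge and N9 a formal positive one, and N9-C5 rises to a double bond. The two hydrogens leave from carbons that are separated by the nitrogen, and they leave as one molecule.

By what is this reaction grouped with others, and over which reactions are the numbers of the group counted?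

What makes these reactions one class: H4-H5 forms, C4-H4 and C5-H5 break, and N9-C5 changes its bond order; one reactant molecule; the data set of Grambow, Pattanaik and Green, computed anew at B3LYP-D3(BJ)/def2-SVP. Nothing else is shared by rule. The numbers of the class are counted over 35 of the reactions of this class from the data set of Grambow, Pattanaik and Green that we have computed anew, each with a path of our own that joins its two ends.

Before a class number is used for one case, it is fair to ask how close such a number comes over its own members. For what follows, the level is ωB97M-V/def2-TZVP//B3LYP-D3(BJ)/def2-SVP in the gas phase and the energies are given in electronic energy, unless something else is named; a barrier is counted from the minimum at the reactant end of the path. The test over the members yields a mean absolute error of 5.1 kcal/mol for the card's own estimate of the barrier in electronic energy (the median of the other members), each member left out in turn. As a count of close hits, for 49% of the members the left-out estimate lies within two kcal/mol of the calculated barrier.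

Where does the class itself lie? The anchor is a median barrier of the class of 89.1 kcal/mol in electronic energy above the minimum at the reactant end of the path. Toward the bottom of the distribution stands a 10th-percentile barrier of the class of 78.1 kcal/mol. The energy balance of the class is described by a median reaction energy of the class of 76.6 kcal/mol in electronic energy.

What does this give for the methoxy-bearing imine at hand? Applied to it, the class card's estimate of 89.1 kcal/mol for the barrier in electronic energy above the minimum at the reactant end of the path at ωB97M-V/def2-TZVP//B3LYP-D3(BJ)/def2-SVP in the gas phase, made without this reaction, came out 3.2 kcal/mol too high.

The estimate is a statistic, and the reaction's own path is a separate matter. For this reaction the calculation finds a barrier of 85.9 kcal/mol in electronic energy above the minimum at the reactant end of the path at ωB97M-V/def2-TZVP//B3LYP-D3(BJ)/def2-SVP in the gas phase. The two ends of the path are separated by a reaction energy of 72.5 kcal/mol in electronic energy between the minima at the two ends of the path at ωB97M-V/def2-TZVP//B3LYP-D3(BJ)/def2-SVP in the gas phase.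

The same procedure can be asked about geometry: how well are the three distances at the saddle point placed by the class? In the optimised saddle point there are lengths of 0.88 Å for H4-H5 and 1.76 Å for C4-H4 and 1.85 Å for C5-H5 at the transition state. For the new bond between the hydrogens, the class card's estimate of 0.90 Å for H4-H5 at the transition state, made without this reaction, came out 0.02 Å too long. For the bond at the methoxy-bearing carbon, the class card's estimate of 1.89 Å for C4-H4 at the transition state, made without this reaction, came out 0.13 Å too long. For the bond at the other carbon, the class card's estimate of 1.72 Å for C5-H5 at the transition state, made without this reaction, came out 0.13 Å too short. The spread of the class at these two bonds is marked by a 10th-percentile C4-H4 length of 1.73 Å at the transition states of the class and a 90th-percentile C5-H5 length of 1.84 Å. Between the two breaking bonds of this reaction, C4-H4 at the transition state, 1.76 Å, is shorter than C5-H5, 1.85 Å.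

Lengths of unlike bonds do not by themselves say how far a bond has changed; for that, the bond orders are of Wiberg's kind, in the IAO basis, at B3LYP-D3(BJ)/def2-SVP. On this scale, C5-H5 and C4-H4 are about equally far along at the transition state, and C4-H4 and H4-H5 are about equally far along at the transition state. As to where the saddle point lies along the path, this is a late transition state.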